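Question: which bonds change, and between which labelled atoms, in the step `O=[C:4]1[CH2:2][C:3](c2ccco2)=[CH:5][C@H:1](c2ccccc2)[O:7]1>>O=[C:4]=[O:7].c1ccc(/[CH:1]=[CH:5]\[C:3](c2ccco2)=[CH2:2])cc1`, and what barrier does it carry?

C2-C4 and C1-O7 have to break, and these are the two bonds that open the ring of the reactant and release the small molecule. The step drawn here, read from left to right, is a retro-hetero-Diels-Alder loss of carbon dioxide from a 3,6-dihydro-2-pyranone to a diene.

The reactant, `O=[C:4]1[CH2:2][C:3](c2ccco2)=[CH:5][C@H:1](c2ccccc2)[O:7]1`, is a cyclic ester whose ring of six atoms runs C4, C2, C3, C5, C1, O7 and back to C4. C4 is the carbonyl carbon: it bears the exocyclic oxygen, which carries no label, and the ring oxygen O7. C2 is a methylene group between C4 and C3. C3 carries a furyl group, joined through the furan carbon next to the furan oxygen, and is double-bonded to C5, which bears one hydrogen. C1 is the stereocentre of the ring: it bears one hydrogen and a phenyl group, and it links C5 to O7.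

The other changes are changes of order between atoms that stay bonded. O7-C4 rises to a double bond, C2-C3 rises to a double bond, C5-C1 rises to a double bond, and C3-C5 drops to a single bond.

One product is carbon dioxide, `O=[C:4]=[O:7]`, in which C4 holds O7 and the unlabelled oxygen. The other is the open-chain diene `[CH2:2]=[C:3](/[CH:5]=[CH:1]\c1ccccc1)c1ccco1`, which runs C2, C3, C5, C1, with a terminal methylene at C2, the furyl group on C3, and the phenyl group on C1, drawn cis to C3 across C5-C1.

Barriers from the reactant at its lowest located minimum, in electronic energy, in the gas phase, on geometries optimised at B3LYP-D3(BJ)/def2-SVP. The barrier of this step: 43.3 kcal/mol at M06-2X/def2-TZVP; 43.0 kcal/mol at ωB97M-V/def2-TZVP; the move, -0.3 kcal/mol. In its class, 476 steps computed alike, the same change comes to -1.4 kcal/mol in the median and to between -1.8 kcal/mol and -0.9 kcal/mol in eight of ten: this step lies over the upper end of that span. Add the class's median to a barrier at M06-2X/def2-TZVP: in eight of ten or more of these steps the sum lay within 0.5 kcal/mol of the barrier at ωB97M-V/def2-TZVP; on a next step of the class allow for as much. Held against this step: the sum, 41.9 kcal/mol, lies 1.1 kcal/mol from the barrier at ωB97M-V/def2-TZVP, 43.0 kcal/mol: outside the allowance.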